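Which groups sit on the reacting atoms in `CC(=O)[C:4]#[N+:3][N-:7]C.C[Si](C)(C)[C:1]#[CH:9]>>CC(=O)[c:4]1[n:3][n:7](C)[cH:9][c:1]1[Si](C)(C)C`? C4 carries an acetyl group and is triple-bonded to N3. N3 bears a formal positive charge and is joined to N7, which bears a formal negative charge and a methyl group. In the alkyne, a terminal one, C1 carries a trimethylsilyl group and C9 carries a hydrogen.

As drawn, from left to right, this step is a 1,3-dipolar cycloaddition of a nitrile imine to an alkyne.

What stands on the product side? One molecule, a pyrazole: a five-membered ring with two neighbouring nitrogens and no formal charges. The ring runs C4, N3, N7, C9, C1 and back to C4.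

Which bonds are new? Two bonds form, C4-C1 and N7-C9. The carbon with the acetyl group is now bonded to the carbon with the trimethylsilyl group. The nitrogen with the methyl group is now bonded to the carbon with the hydrogen.

What becomes of the two triple bonds? C4-N3 drops to a double bond of the ring. C1-C9 drops to a double bond of the ring as well. No bond between two atoms breaks outright as drawn.

One set of geometries, optimised at B3LYP-D3(BJ)/def2-SVP, serves both levels; by reaction energy is meant the difference between the separate, relaxed molecules of the two sides; all energies are electronic energies in the gas phase.

This step's reaction energy is -112.4 kcal/mol at B3LYP-D3(BJ)/def2-SVP and -101.8 kcal/mol at B3LYP-D3(BJ)/def2-TZVP; the shift is +10.6 kcal/mol.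

In this class, with 384 steps counted, the median shift is +8.7 kcal/mol, with eight of ten between +7.9 kcal/mol and +10.2 kcal/mol; this step, one of those counted, lies over that span.

On a further step of the class, its reaction energy at B3LYP-D3(BJ)/def2-SVP plus 8.7 kcal/mol stands for the one at B3LYP-D3(BJ)/def2-TZVP, allowing 1.5 kcal/mol (how far the span above reaches from its median); the margin is on the shift between the two levels alone, not on how accurate either level is.

Applied to this step, the rule turns -112.4 kcal/mol into -103.7 kcal/mol (plus 8.7 kcal/mol); at B3LYP-D3(BJ)/def2-TZVP the calculation gives -101.8 kcal/mol, 1.9 kcal/mol away, outside the margin.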